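`CO[C:9]1=[CH:2][C:1](=O)[C@H:5]1CC#N>>CO/[C:9]([CH:2]=[C:1]=O)=[CH:5]\CC#N`

`CO[C:9]1=[CH:2][C:1](=O)[C@@H:5]1C1OCCO1>>CO/[C:9]([CH:2]=[C:1]=O)=[CH:5]\C1OCCO1`

Read from left to right, both reactions drawn here are of one class: each is an electrocyclic ring opening of a cyclobutenone to a vinylketene.

The two structures differ at one position: the group on C5, a cyanomethyl group in the cyanomethyl member and a 1,3-dioxolan-2-yl group in the 1,3-dioxolan-2-yl member. The cyanomethyl group joins C5 through a methylene carbon that carries the cyano group; the 1,3-dioxolan-2-yl group joins C5 through the ring carbon lying between its two oxygen atoms. Everything else in the drawings is common to both. Each reactant is a cyclobutenone, a four-membered carbon ring with a ketone in it. Around that ring stand C1, which carries the carbonyl oxygen; C2, which bears one hydrogen; C9, which carries the methoxy group; and C5, which bears one hydrogen and the group that differs. In both reactions C1-C5 breaks and the ring opens. C1-C2 rises to a double bond, C9-C5 rises to a double bond, and C2-C9 drops to a single bond. C5 is one end of the breaking bond, so the group that differs stands directly on an atom that loses a bond. Each product is an open-chain vinylketene, with C1 doubly bonded to its oxygen and to C2, the methoxy group on C9, and the group that differs on C5.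

The geometries come from B3LYP-D3(BJ)/def2-SVP for both levels; all barriers here are electronic energies in the gas phase; a barrier means, for both members, the height above the reactant at its lowest located minimum; which barrier is the lower is said only for gaps over 1.0 kcal/mol.

At B3LYP-D3(BJ)/def2-SVP the barrier is 23.3 kcal/mol for the cyanomethyl member and 24.7 kcal/mol for the 1,3-dioxolan-2-yl member; the gap is 1.4 kcal/mol, and the lower barrier is the cyanomethyl member's.

At ωB97M-V/def2-TZVP the calculation gives 26.7 kcal/mol for the cyanomethyl member and 27.6 kcal/mol for the 1,3-dioxolan-2-yl member; the gap, 0.9 kcal/mol, is too close to call.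

The cyanomethyl member's barrier moves by +3.4 kcal/mol from B3LYP-D3(BJ)/def2-SVP to ωB97M-V/def2-TZVP, the 1,3-dioxolan-2-yl member's by +2.9 kcal/mol; the gap between the two, counted as the 1,3-dioxolan-2-yl member's barrier less the cyanomethyl member's, changes from +1.4 kcal/mol to +0.9 kcal/mol, by 0.5 kcal/mol.

For the 350 pairs counted in this class, which 307 reactions make up, the median size of a barrier's move is 3.1 kcal/mol, that of a gap's move 0.5 kcal/mol; 0.9 kcal/mol or less holds for eight of ten gaps; where the gap is called at B3LYP-D3(BJ)/def2-SVP, in 237 pairs, the order holds at ωB97M-V/def2-TZVP in 192, turns in none and is too close to call in 45; this pair is among those counted.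

Should a further pair of this class come up, the gap at B3LYP-D3(BJ)/def2-SVP stands for the gap at ωB97M-V/def2-TZVP, give or take 0.9 kcal/mol in eight cases of ten; against a gap's 0.5 kcal/mol, a barrier's own median move is 3.1 kcal/mol: twice as much or more; what is counted is how the change of level carries through a pair, not the error of either level.

This pair's gap moves by 0.5 kcal/mol, within the 0.9 kcal/mol that eight of ten keep; and the order that is called at B3LYP-D3(BJ)/def2-SVP cannot be called at ωB97M-V/def2-TZVP.

How often such an estimate holds was counted on some computed cases of the class; for further cases it may hold less often.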